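`CO[C:3]([CH:7]=[CH2:4])=[CH2:2].C/[CH:5]=[CH:1]/C#N`

Both reactions join the same alkene, `C/[CH:5]=[CH:1]/C#N`, to a diene built on the same carbon chain, C2, C3, C7, C4. In both, C4-C1 and C2-C5 form, C7-C3 rises to a double bond, and C4-C7, C3-C2 and C1-C5 each drop to a single bond. The reacting atoms form a ring of six atoms at an exo transition state. Each product is a six-membered ring with the cyano group on C1, the methyl group on C5 and the varied group on C3, at the new double bond.

The one change is that group on C3: a methoxy group in `[CH2:4]=[CH:7][C:3](=[CH2:2])OC`, a trifluoromethyl group in `[CH2:4]=[CH:7][C:3](=[CH2:2])C(F)(F)F`. C3 gains no new bond to the alkene. It stands next to C2, an atom that gains one, and it belongs to two of the bonds that change order. What does this one change do to the barrier? Which of the new bonds should be examined at each transition state, and what charge sits on the atom beside the group?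

The barrier comes first. What follows is electronic energy at ωB97M-V/def2-TZVP on geometries from B3LYP-D3(BJ)/def2-SVP in the gas phase wherever nothing else is named, with each barrier counted from the separated molecules. In the calculation, from the methoxy member to the trifluoromethyl member the barrier in electronic energy above the separated molecules at ωB97M-V/def2-TZVP//B3LYP-D3(BJ)/def2-SVP in the gas phase goes down by 2.4 kcal/mol, from 21.4 kcal/mol to 19.0 kcal/mol.

For the transition states, charges are IAO charges and bond orders are Wiberg bond orders in the IAO basis, at B3LYP-D3(BJ)/def2-SVP. The new bond at the atom beside the group is C2-C5, and the question is how it stands beside C4-C1. At the transition state of the methoxy member, C4-C1 is less advanced than C2-C5. How evenly do the bonds change in each member? The synchronicity at the transition state of the methoxy member, 0.75, is smaller than that at the transition state of the trifluoromethyl member, 0.83. As for the position along the path, the transition state is early in both members, and the two members are about the same in the mean share of their change in bond order that the two forming bonds have made, the charge on C4 and the charge on C5, all at the transition state.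

Where does the step end? The reaction energy in electronic energy between the separate, relaxed molecules of the two sides at ωB97M-V/def2-TZVP//B3LYP-D3(BJ)/def2-SVP in the gas phase for the methoxy member, -46.4 kcal/mol, is higher than that for the trifluoromethyl member, -48.7 kcal/mol. The barriers also have a second pair of values, from the method of the geometries: the barrier in electronic energy above the separated molecules at B3LYP-D3(BJ)/def2-SVP in the gas phase for the trifluoromethyl member, 12.3 kcal/mol, is lower than that for the methoxy member, 14.7 kcal/mol.

Now the charges on two of the bond-forming atoms, C1, which carries the cyano group, and C2, which stands beside the varied group. The charge on C1 at the transition state of the trifluoromethyl member, -0.19 e, is more positive than that at the transition state of the methoxy member, -0.24 e. The charge on C2 at the transition state of the methoxy member, -0.32 e, is more negative than that at the transition state of the trifluoromethyl member, -0.25 e. Which charge on C2 goes with the lower barrier in this pair?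

In this pair the lower barrier in electronic energy above the separated molecules at ωB97M-V/def2-TZVP//B3LYP-D3(BJ)/def2-SVP in the gas phase goes with the less negative charge on C2 at the transition state.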